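A: Here is the step: `C[C:9]#[N+:1][N-:5][C:4](c1ccccc1Cl)=[O:2]>>C[c:9]1[n:1][n:5][c:4](-c2ccccc2Cl)[o:2]1`. A methyl group sits on C9, and a chlorophenyl ring sits on C4.

B: And what lies between those two carbons?

A: C9 is triply bonded to N1, which bears the positive charge. N5 bears the negative charge and is bonded to C4, and C4 is doubly bonded to O2.

As drawn, from left to right, this step is a ring closure of an N-acyl nitrile imine to a 1,3,4-oxadiazole.

B: Which bonds have to change?

A: C9-O2 forms. C4-O2 drops to a single bond, C9-N1 drops from a triple to a double bond, and N5-C4 gains double-bond character. The product has a five-membered ring. By bond order is meant the Wiberg bond order in the IAO basis, by charge the IAO charge, at B3LYP-D3(BJ)/def2-SVP.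

B: Then take the new bond. What does the saddle point look like there?

A: The optimised structure has C9-O2 at 2.32 Å at the transition state, and the path ends with C9-O2 at 1.36 Å at the product end of the path. The new bond carries a C9-O2 bond order of 0.20 at the transition state. C9-O2 has covered 15% of the way to its product bond order.

B: What about the bonds next to it?

A: In the same structure the calculation has an N5-C4 bond order of 1.20, a C9-N1 bond order of 2.26 and a C4-O2 bond order of 1.62.

B: Which end of the new bond changes its charge on the way there?

A: The oxygen end has a charge of -0.47 e on O2 at the reactant end of the path, beside a charge of -0.46 e on O2 at the transition state. The carbon end has a charge of 0.10 e on C9 at the reactant end of the path, beside a charge of 0.18 e on C9 at the transition state.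

B: Where between reactant and product does that place the saddle point, and does the path break into parts?

A: The saddle point is early, and along the path the bonds change in one stage.

B: How high is it, then?

A: Barriers are counted from the reactant at its lowest located minimum; unless something else is named they are given in electronic energy with zero-point energy, in the gas phase, at B3LYP-D3(BJ)/def2-TZVP//B3LYP-D3(BJ)/def2-SVP. The calculation gives a barrier of 5.3 kcal/mol in electronic energy with zero-point energy above the reactant at its lowest located minimum at B3LYP-D3(BJ)/def2-TZVP//B3LYP-D3(BJ)/def2-SVP in the gas phase.

B: And where does the step end?

A: It closes with a reaction energy in electronic energy with zero-point energy between the separate, relaxed molecules of the two sides at B3LYP-D3(BJ)/def2-TZVP//B3LYP-D3(BJ)/def2-SVP in the gas phase that comes to -31.4 kcal/mol. For steps of this kind the more reliable ωB97M-V/def2-TZVP puts the reaction energy about 10 kcal/mol lower than B3LYP-D3(BJ)/def2-TZVP does, which would make it about -41 kcal/mol with zero-point energy for this step.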